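`c1coc([C:4]2=[CH:3][CH:7]=[CH:2][C@H:1]2[SiH3:6])c1`

Notes to self on this step. The five-membered ring has one saturated carbon, C1, and the silyl group sits on it. A furan ring sits on C4, right next to C1. The reaction as drawn: `c1coc([C:4]2=[CH:3][CH:7]=[CH:2][C@H:1]2[SiH3:6])c1>>c1coc([C:4]2=[CH:1][C@H:2]([SiH3:6])[CH:7]=[CH:3]2)c1`. Silicon leaves C1 for C2, the other ring neighbour of C1, so Si6-C2 forms and Si6-C1 breaks. Then C1-C4 and C7-C3 rise to double bonds, and C2-C7 and C3-C4 drop to single bonds. As drawn, from left to right, this step is a [1,5]-sigmatropic shift of a silyl group around a cyclopentadiene ring.

The forecaster reasoned that silicon was large and polarisable, and that its bond to carbon was weaker than a carbon-hydrogen bond. It pictured silicon bridging C1 and C2 above a delocalised ring. A silyl group should therefore migrate readily. For the energy of the step, the forecaster reasoned that the furan ring would go from a diene end to an inner diene carbon. It expected this loss of linear conjugation to make the product less stable. Moving the silyl group away from the furan ring should give some relief. The forecaster judged the conjugation loss to be the stronger effect.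

Convention for everything below: energies are given in electronic energy at ωB97M-V/def2-TZVP//B3LYP-D3(BJ)/def2-SVP in the gas phase, unless something else is named, and a barrier is counted from the reactant at its lowest located minimum. The climb to the saddle point comes out as a 13.6 kcal/mol barrier in electronic energy above the reactant at its lowest located minimum at ωB97M-V/def2-TZVP//B3LYP-D3(BJ)/def2-SVP in the gas phase. As for the height of that climb, the blind forecast of 15.0 kcal/mol for the barrier in electronic energy above the reactant at its lowest located minimum at ωB97M-V/def2-TZVP//B3LYP-D3(BJ)/def2-SVP in the gas phase was 1.4 kcal/mol too high, which counts as a hit.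

Now the kinds of energy, one at a time. The zero-point correction gives a 13.1 kcal/mol barrier in electronic energy with zero-point energy above the reactant at its lowest located minimum at ωB97M-V/def2-TZVP//B3LYP-D3(BJ)/def2-SVP in the gas phase. Going from electronic energy to electronic energy with zero-point energy at B3LYP-D3(BJ)/def2-SVP in the gas phase moves the barrier, counted from the reactant at its lowest located minimum, by 0.4 kcal/mol, which counts as about the same. Enthalpy brings a 12.8 kcal/mol barrier in enthalpy above the reactant at its lowest located minimum at ωB97M-V/def2-TZVP//B3LYP-D3(BJ)/def2-SVP in the gas phase. Going from electronic energy to enthalpy at B3LYP-D3(BJ)/def2-SVP in the gas phase moves the barrier, counted from the reactant at its lowest located minimum, by 0.8 kcal/mol, which counts as about the same.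

The activation quantity that goes into a rate constant is the gap between the reactant and the saddle point with the thermal terms of both included. The harmonic treatment gives a 13.4 kcal/mol barrier in free energy (harmonic, 1 atm) above the reactant at its lowest located minimum at ωB97M-V/def2-TZVP//B3LYP-D3(BJ)/def2-SVP in the gas phase. Changing the standard state gives a 13.4 kcal/mol barrier in free energy (harmonic, 1 M) above the reactant at its lowest located minimum at ωB97M-V/def2-TZVP//B3LYP-D3(BJ)/def2-SVP in the gas phase. Going from electronic energy to free energy (harmonic, 1 M) at B3LYP-D3(BJ)/def2-SVP in the gas phase moves the barrier, counted from the reactant at its lowest located minimum, by 0.1 kcal/mol, which counts as about the same. Treating the low modes after Grimme gives a 13.6 kcal/mol barrier in free energy (low modes after Grimme, 1 atm) above the reactant at its lowest located minimum at ωB97M-V/def2-TZVP//B3LYP-D3(BJ)/def2-SVP in the gas phase. The same treatment in the other standard state gives a 13.6 kcal/mol barrier in free energy (low modes after Grimme, 1 M) above the reactant at its lowest located minimum at ωB97M-V/def2-TZVP//B3LYP-D3(BJ)/def2-SVP in the gas phase. Going from electronic energy to free energy (low modes after Grimme, 1 M) at B3LYP-D3(BJ)/def2-SVP in the gas phase moves the barrier, counted from the reactant at its lowest located minimum, by 0.0 kcal/mol, which counts as about the same.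

Then the starting point of the count. The minimum at the reactant end of the path is a starting point of its own. Counted from there, the climb is a 12.9 kcal/mol barrier in electronic energy above the minimum at the reactant end of the path at ωB97M-V/def2-TZVP//B3LYP-D3(BJ)/def2-SVP in the gas phase.

Now where the step leads. The path ends with a reaction energy of 0.2 kcal/mol in electronic energy between the minima at the two ends of the path at ωB97M-V/def2-TZVP//B3LYP-D3(BJ)/def2-SVP in the gas phase. The same two minima also have a reaction energy of 1.3 kcal/mol in electronic energy between the minima at the two ends of the path at B3LYP-D3(BJ)/def2-SVP in the gas phase. The step also has a reaction energy of 0.9 kcal/mol in electronic energy between the separate, relaxed molecules of the two sides at ωB97M-V/def2-TZVP//B3LYP-D3(BJ)/def2-SVP in the gas phase. The blind forecast of 1.0 kcal/mol for the reaction energy in electronic energy between the separate, relaxed molecules of the two sides at ωB97M-V/def2-TZVP//B3LYP-D3(BJ)/def2-SVP in the gas phase was 0.1 kcal/mol too high, which counts as a hit.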